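`Clc1ccccc1[C:3]#[N+:5][O-:8].C[C:7]#[CH:1]>>C[c:7]1[c:3](-c2ccccc2Cl)[n:5][o:8][cH:1]1`

`Clc1ccccc1[C:3]#[N+:5][O-:8].FC(F)(F)[C:7]#[CH:1]>>FC(F)(F)[c:7]1[c:3](-c2ccccc2Cl)[n:5][o:8][cH:1]1`

The two reactions shown share their class: either one, taken from left to right as drawn, is a 1,3-dipolar cycloaddition of a nitrile oxide to an alkyne.

One swap separates the two drawings: the methyl member has a methyl group on C7, and the trifluoromethyl member has a trifluoromethyl group there. The left-hand side of each reaction holds two separate molecules. One is the nitrile oxide, with C3 triple-bonded to a positively charged N5, N5 bonded to a negatively charged O8, and an ortho-chlorophenyl ring on C3; this molecule is the same in both members. The other is a terminal alkyne, with C7 triple-bonded to C1 and a hydrogen on C1. The right-hand side of each reaction holds one neutral molecule, an isoxazole, whose five-membered ring runs C3, N5, O8, C1, C7 and back to C3. Two bonds are new on the right-hand side: C3-C7 forms and O8-C1 forms. These join the two ends of the nitrile oxide unit to the two alkyne carbons. C3-N5 and C7-C1, triple on the left-hand side, are drawn as aromatic ring bonds on the right-hand side, so neither atom pair comes apart. The formal charges on N5 and O8 are gone. The changed group sits directly on C7 on each side, so on an atom whose bonds change. On the right-hand side C7 is a ring atom between C3 and C1.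

The four numbers rest on the structures optimised at B3LYP-D3(BJ)/def2-SVP, on which the harmonic frequencies are computed at the same level; which member has the lower, that is the more negative, reaction energy is said only for differences above 1.0 kcal/mol; the four reaction energies are computed at B3LYP-D3(BJ)/def2-SVP for the gas phase; both reaction energies are defined alike: the difference between the separate, relaxed molecules of the two sides, with the left-hand side subtracted; in the zero-point-corrected energy each molecule's electronic energy is raised by the zero-point energy of its harmonic vibrations.

In electronic energy the methyl member shows a reaction energy of -77.4 kcal/mol, the trifluoromethyl member one of -83.2 kcal/mol; the trifluoromethyl member's reaction energy is the lower of the two, by 5.8 kcal/mol.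

Taken in the zero-point-corrected energy, the reaction energy is -72.5 kcal/mol in the methyl member's case and -78.8 kcal/mol in the trifluoromethyl member's; the two differ by 6.3 kcal/mol, with the trifluoromethyl member the lower.

On paper, the trifluoromethyl member's reaction forwards and the methyl member's backwards add up to an exchange, whose energy is the trifluoromethyl member's reaction energy less the methyl member's.

Between electronic energy and the zero-point-corrected energy the shifts in reaction energy are +4.9 kcal/mol for the methyl member, +4.4 kcal/mol for the trifluoromethyl member; that takes the difference from -5.8 kcal/mol to -6.3 kcal/mol: a change of 0.5 kcal/mol.

Within the class (245 counted pairs from 172 reactions), a reaction energy shifts by 4.8 kcal/mol in the median, a difference by 0.2 kcal/mol (sizes only); eight in ten differences change by 0.4 kcal/mol at most; ranking is possible in electronic energy for 156 pairs: in the zero-point-corrected energy the ranking comes out the same in 152, opposite in none, too close to call in 4; this pair was itself counted for the class.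

On a further pair from this class, take the difference as it stands in electronic energy and use that value in the zero-point-corrected energy: eight pairs out of ten stay within 0.4 kcal/mol; of the 156 ranked pairs the ranking survives in 152; one reaction energy alone shifts by 4.8 kcal/mol in the median, at least double the 0.2 kcal/mol of a difference; the accuracy of the harmonic treatment is not what these counts test.

Held against that rule, this pair's difference changes by 0.5 kcal/mol, outside the rule's 0.4 kcal/mol; in electronic energy as in the zero-point-corrected energy, the lower reaction energy belongs to the trifluoromethyl member.

How often such an estimate holds was counted on some computed cases of the class; for further cases it may hold less often.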